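`C1CC([C:4]2=[CH:1][CH2:9][N:7]=[N:5][CH2:8]2)C1>>C1CC([C:4]([CH:1]=[CH2:9])=[CH2:8])C1.[N:5]#[N:7]`

`[CH:1]1=[CH:4][CH2:8][N:5]=[N:7][CH2:9]1>>[CH:1]([CH:4]=[CH2:8])=[CH2:9].[N:5]#[N:7]`

Taken from left to right as drawn, the one reaction is a retro-Diels-Alder loss of dinitrogen from a 3,6-dihydropyridazine to a diene and so is the other.

The cyclobutyl member and the hydrogen member share one ring skeleton on the left-hand side: six atoms, four of carbon and two of nitrogen, in the sequence C1, C4, C8, N5, N7, C9 and back to C1. Its two double bonds are C4-C1 and N7-N5. The right-hand side of each member holds two molecules: an open chain of the four carbon atoms, in the sequence C8, C4, C1, C9, and dinitrogen, made of N5 and N7. Two bonds break, C8-N5 and C9-N7, and the ring is gone with them. C8-C4 and C1-C9 each rise to a double bond, C4-C1 drops to a single bond, and N7-N5 rises to a triple bond. The one group that changes stands on C4: a cyclobutyl group, a four-membered carbon ring, in the cyclobutyl member, and a hydrogen atom in the hydrogen member. On the left-hand side the group sits directly on an atom whose bonds change, a ring atom next to C8. On the right-hand side it is still on C4, now an inner carbon of the chain, between the two double bonds.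

A difference of 1.0 kcal/mol or less is too close to call; above that, the lower reaction energy is the more negative or less positive one; the structures of reactants and products were optimised once, at B3LYP-D3(BJ)/def2-SVP, and their harmonic frequencies come from that level too; one definition serves both members: right-hand side less left-hand side, taken between the separate, relaxed molecules of the two sides; only the kind of energy changes; level and medium stay B3LYP-D3(BJ)/def2-SVP and the gas phase; in the free energies the temperature is 298.15 K and each molecule is an ideal gas at 1 atm; both reactions split one molecule into two; the entropy gained with the new free motion enters only the free energy, with a minus sign. The cyclobutyl member's reaction energy in electronic energy amounts to -30.5 kcal/mol, the hydrogen member's to -32.3 kcal/mol, so that the hydrogen member lies 1.8 kcal/mol lower. For the reaction energy in free energy the calculation returns -44.8 kcal/mol for the cyclobutyl member and -46.8 kcal/mol for the hydrogen member; the two differ by 2.0 kcal/mol, with the hydrogen member the lower. On paper, the hydrogen member's reaction forwards and the cyclobutyl member's backwards add up to an exchange, whose energy is the hydrogen member's reaction energy less the cyclobutyl member's. The step from electronic energy to free energy changes the reaction energy of the cyclobutyl member by -14.3 kcal/mol and that of the hydrogen member by -14.5 kcal/mol; the difference was -1.8 kcal/mol and becomes -2.0 kcal/mol: a change of 0.2 kcal/mol. Within the class (315 counted pairs from 253 reactions), this change of the kind of energy shifts a reaction energy by 14.8 kcal/mol and the difference within a pair by 0.4 kcal/mol, median sizes; in eight pairs out of ten the difference changes by at most 0.8 kcal/mol; ranking is possible in electronic energy for 240 pairs: in free energy the ranking comes out the same in 216, opposite in none, too close to call in 24; that count includes this pair. Looking ahead to the next pair of this class, the difference in electronic energy serves as the estimate in free energy, to within 0.8 kcal/mol eight times out of ten; in 216 of the 240 ranked pairs the lower member stays the same; one reaction energy alone shifts by 14.8 kcal/mol in the median, at least double the 0.4 kcal/mol of a difference; the accuracy of the harmonic treatment is not what these counts test. In this pair the difference changes by 0.2 kcal/mol, within the rule's 0.8 kcal/mol; the hydrogen member stays the lower member, in electronic energy and in free energy.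

How often such an estimate holds was counted on some computed cases of the class; for further cases it may hold less often.

On the same geometries the more reliable ωB97M-V/def2-TZVP gives electronic reaction energies of -35.6 kcal/mol for the cyclobutyl member and -37.0 kcal/mol for the hydrogen member.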